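Fluoro member: `O=[C:2]=[CH:3]F.CC[CH:7]=[O:6]>>CC[C@@H:7]1[C@@H:3](F)[C:2](=O)[O:6]1`

Methyl member: `C[CH:3]=[C:2]=O.CC[CH:7]=[O:6]>>CC[C@H:7]1[C@H:3](C)[C:2](=O)[O:6]1`

The two reactions drawn here belong to one class: read from left to right, each is a [2+2] cycloaddition of a ketene with a carbonyl compound to a beta-lactone.

One swap between the two: C3 carries a fluorine atom in the fluoro member and a methyl group in the methyl member. That group sits directly on a reacting atom. C3 is an end of a new bond. In each member the ketene is a short cumulated chain: C2 in the middle, double-bonded to its own oxygen and to C3, with one hydrogen also on C3. The partner in both is propanal, with C7 double-bonded to O6 and carrying a hydrogen and an ethyl group. Two new bonds form in each reaction: C3-C7 and C2-O6. C3-C2 drops to a single bond, and C7-O6 drops to a single bond. Each product is a beta-lactone, a four-membered ring with one oxygen in it. Its ring atoms are C2, C3, C7 and O6; C2 keeps its outer oxygen as a carbonyl, and C7 keeps the ethyl group.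

No lower barrier is named where the two lie within 1.0 kcal/mol; one set of geometries, from the gas phase, serves both media; the two barriers have the same kind of zero: the separated molecules; electronic energy and the level B3LYP-D3(BJ)/def2-SVP apply to every barrier here.

The fluoro member comes to a barrier of 8.3 kcal/mol in the gas phase, the methyl member to one of 19.3 kcal/mol, a gap of 11.0 kcal/mol with the fluoro member as the lower.

In a conductor-like polarizable continuum model of acetonitrile one finds a barrier of 8.1 kcal/mol for the fluoro member and of 19.0 kcal/mol for the methyl member; the fluoro member's is the lower by 10.9 kcal/mol.

From the gas phase to the conductor-like model of acetonitrile the fluoro member's barrier moves by -0.2 kcal/mol and the methyl member's by -0.3 kcal/mol: the gap (the methyl member's barrier less the fluoro member's) goes from +11.0 kcal/mol to +10.9 kcal/mol and so moves by 0.1 kcal/mol.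

Among 455 counted pairs that 355 reactions of the class form, barriers move by 0.9 kcal/mol in the median, gaps by 0.7 kcal/mol, each taken without its sign; in eight of ten pairs the gap moves by 1.5 kcal/mol at most; counted over the 332 pairs whose gap is called in the gas phase: the same order in the conductor-like model of acetonitrile in 306, the other order in 5, too close to call in 21; the count takes in this pair too.

With a further pair of the class in view, the gap in the conductor-like model of acetonitrile is estimated as the gap in the gas phase, plus or minus 1.5 kcal/mol in eight cases of ten; a barrier by itself moves by 0.9 kcal/mol in the median, more than a gap (0.7 kcal/mol) but less than twice as far; the 1.5 kcal/mol comes from the spread of the gaps' moves and says nothing of the error of the continuum model.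

This pair's own move of the gap, 0.1 kcal/mol, lies within the 1.5 kcal/mol that covers eight cases of ten; the order of the two holds, with the fluoro member the lower in the gas phase as in the conductor-like model of acetonitrile.

How often such an estimate holds was counted on some computed cases of the class; for further cases it may hold less often.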